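Take nothing on trust and begin at the reactant end of the path, with the two molecules and the product as drawn: `CC[N:4]=[N+:5]=[N-:3].C/[CH:7]=[CH:8]\[N+](=O)[O-]>>CC[N:4]1[N:5]=[N:3][C@H:8]([N+](=O)[O-])[C@@H:7]1C`. As drawn, from left to right, this step is a 1,3-dipolar cycloaddition of an azide to an alkene.

In `CC[N:4]=[N+:5]=[N-:3]` a chain of three nitrogens runs from N4, which carries the ethyl group, through N5, with its formal positive charge, to N3, with its formal negative charge. In `C/[CH:7]=[CH:8]\[N+](=O)[O-]` the double bond joins C7, which carries the methyl group, to C8, which carries the nitro group. The product as drawn has a five-membered ring, and C7 and C8 are stereocentres in it. Two bonds form, N4-C7 and N3-C8. N4-N5 drops to a single bond. C7-C8 drops to a single bond. The labels deserve checking: the ethyl group stays on N4, now a ring atom beside C7, and the nitro group stays on C8, now beside N3.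

That much anyone can read off the structures. Distances, heights and the place of the transition state are another matter, and each of them needs a number from the calculation.

Those numbers need their terms stated: the setting, unless another is named: electronic energy, B3LYP-D3(BJ)/def2-SVP, the gas phase; a barrier is measured from the complex of the two partners. Throughout, bond orders are Wiberg bond orders in the IAO basis.

How far does N4 stand from C7, and N3 from C8? Once 1% of the stretch of the path in which the bonds change lies behind, the electronic energy at B3LYP-D3(BJ)/def2-SVP in the gas phase has come to 7.2 kcal/mol above the complex of the two partners; N4-C7 measures 2.52 Å (bond order 0.07), N3-C8 measures 2.66 Å (0.04).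

Where on the path does the transition state lie? The transition state is reached at 46% of the stretch of the path in which the bonds change.

How high is that transition state, at either of two levels? The calculation gives an 18.0 kcal/mol barrier at B3LYP-D3(BJ)/def2-SVP in the gas phase, in electronic energy, above the complex of the two partners, beside a 20.9 kcal/mol barrier at ωB97M-V/def2-TZVP//B3LYP-D3(BJ)/def2-SVP in the gas phase, in electronic energy, above the complex of the two partners.

How far have the two forming bonds come at that point? At the transition state the two forming bonds stand, on average, at 36% of their change in bond order; under 40% counts as early and over 60% as late, so it is early; the per cent of the stretch measures something else, the place on the way. Along the path the bonds change in one stage.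

Back to N4-C7 and N3-C8: what do they measure on the far side of the transition state? Once 77% of the stretch of the path in which the bonds change lies behind, the electronic energy at B3LYP-D3(BJ)/def2-SVP in the gas phase has come to 3.9 kcal/mol above the complex of the two partners; N4-C7 measures 1.70 Å (bond order 0.79), N3-C8 measures 1.86 Å (0.72).

The path goes on beyond the point at 77% of that stretch: the energy there is still 23.6 kcal/mol above the minimum at the product end of the path. For the whole step, the calculation finds a -19.7 kcal/mol reaction energy at B3LYP-D3(BJ)/def2-SVP in the gas phase, in electronic energy, between the minima at the two ends of the path.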